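Notes to self on this step, labels as drawn: `CO[C@H:6]1[CH:3]=[C:7](C(=O)N(C)C)[C:1]1=O>>CO/[CH:6]=[CH:3]/[C:7](C(=O)N(C)C)=[C:1]=O`.

On seeing the structures the forecaster thought that the two ends of the breaking bond would turn in a conrotatory sense. The step drawn here, read from left to right, is an electrocyclic ring opening of a cyclobutenone to a vinylketene.

Reading the drawing comes next. The reactant has a four-membered ring. C1 is the ring carbonyl carbon, C6 is the saturated carbon with the methoxy group, C7 carries the dimethylamide group, and C3 links C6 to C7. Going to the right side, C1-C6 breaks, C3-C6 rises to a double bond, C7-C3 drops to a single bond and C1-C7 rises to a double bond. The methoxy group stays on C6 and the dimethylamide group stays on C7.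

Back to the forecast. The forecaster judged the methoxy group to be a strong donor. It reasoned that this group should turn outward from the forming ketene. The forecaster inferred that the trans arrangement in the drawn product would come from that outward path. It expected the donor to ease the barrier relative to an unsubstituted cyclobutenone. The forecaster argued that the cost of stretching one carbon-carbon bond and twisting the two ends would be repaid in part by the developing conjugation. The forecaster pictured C1-C6 as clearly stretched at the saddle point, with the ketene only partly formed. It concluded that a bond broken partway would mean a central transition state.

Now the calculation. The path has a single stage, and the saddle point carries a single imaginary frequency of 619i cm-1.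

How far does the breaking bond stretch? The optimised structures have a C1-C6 distance of 1.57 Å at the reactant end of the path and a C1-C6 distance of 2.03 Å at the transition state. The forecast of 2.10 Å for C1-C6 is 0.07 Å longer than the calculated value and counts as a hit.

One convention for the electronic picture: the charges are IAO charges and the bond orders are of Wiberg's kind, in the IAO basis, at B3LYP-D3(BJ)/def2-SVP. The carbonyl carbon shows C1 with a charge of 0.34 e at the reactant end of the path and C1 with a charge of 0.34 e at the transition state. Its former partner shows C6 with a charge of 0.05 e at the reactant end of the path and C6 with a charge of 0.01 e at the transition state.

What do the four changing bonds look like at the saddle point? The optimised structure carries a bond order of 0.44 for C1-C6 and a bond order of 1.28 for C1-C7. Alongside them stand a bond order of 1.27 for C3-C6 and a bond order of 1.38 for C7-C3. C1-C6 has covered 53% of the way to its product bond order. On the look of the saddle point, the blind forecast that the transition state would be central holds: the saddle point is central.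

That leaves the energies, and one convention for them: barriers are counted from the minimum at the reactant end of the path; unless something else is named they are given in free energy (harmonic, 1 atm), in the gas phase, at ωB97M-V/def2-TZVP//B3LYP-D3(BJ)/def2-SVP. Between the two ends of the path the calculation has a -7.0 kcal/mol reaction energy in free energy (harmonic, 1 atm) between the minima at the two ends of the path at ωB97M-V/def2-TZVP//B3LYP-D3(BJ)/def2-SVP in the gas phase.

A check on the medium comes before the climb itself. With acetonitrile, going from the gas phase to the SMD (solvation model based on density) continuum model of acetonitrile at B3LYP-D3(BJ)/def2-SVP, in electronic energy, moves the barrier, counted from the reactant at its lowest located minimum, by 0.7 kcal/mol, which counts as about the same. With toluene, going from the gas phase to the SMD (solvation model based on density) continuum model of toluene at B3LYP-D3(BJ)/def2-SVP, in electronic energy, moves the barrier, counted from the reactant at its lowest located minimum, by 0.2 kcal/mol, which counts as about the same.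

How high is the climb? On the geometries optimised at B3LYP-D3(BJ)/def2-SVP, the saddle point's and those of the minima on both sides, the barrier in free energy (harmonic, 1 atm) above the minimum at the reactant end of the path in the gas phase comes to 17.8 kcal/mol at B3LYP-D3(BJ)/def2-SVP, 18.2 kcal/mol at B3LYP-D3(BJ)/6-31G(d), 22.1 kcal/mol at ωB97X-D/def2-SVP, 20.3 kcal/mol at ωB97X-D/def2-TZVP and 20.9 kcal/mol at ωB97M-V/def2-TZVP. The blind forecast of 26.0 kcal/mol for the barrier in free energy (harmonic, 1 atm) above the minimum at the reactant end of the path at ωB97M-V/def2-TZVP//B3LYP-D3(BJ)/def2-SVP in the gas phase lies 5.1 kcal/mol over the calculated value.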